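`Clc1ccc([CH:3]=[N+:7]=[N-:9])cc1.c1cc([C:2]#[CH:4])co1`

Two bonds to make, C3-C2 and N9-C4, in `Clc1ccc([CH:3]=[N+:7]=[N-:9])cc1.c1cc([C:2]#[CH:4])co1>>Clc1ccc([C@H:3]2[N:7]=[N:9][CH:4]=[C:2]2c2ccoc2)cc1`. Nothing is drawn as breaking outright, but C3-N7 drops to a single bond, and C2-C4, a triple bond in the alkyne, ends up a double bond in the product.

Reading the left side: C3 holds a hydrogen and the chlorophenyl ring and is double-bonded to N7, which carries the formal plus charge. N9, at the end of the chain, carries the formal minus. On the other partner, C2 holds the furan ring and C4 is the terminal carbon with its hydrogen. So C3 ends up joined to C2 and N9 to C4, and the drawn product has a five-membered ring of C3, N7, N9, C4 and C2, with no formal charges left.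

As drawn, from left to right, this step is a 1,3-dipolar cycloaddition of a diazo compound to an alkyne.

The saddle point and the minima on both sides were optimised at B3LYP-D3(BJ)/def2-SVP. At the saddle point the reacting atoms form a ring of five atoms. Every other level in these notes is a single point on those geometries.

What happens to the barrier on going to B3LYP-D3(BJ)/def2-TZVP, a change of basis set alone? And on going to M06-2X/6-31G(d), where functional and basis set both differ?

For these notes, unless the sentence names something else, read every energy as electronic energy at B3LYP-D3(BJ)/def2-SVP in the gas phase and every barrier as measured from the separated molecules.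

Taking the basis set first, from B3LYP-D3(BJ)/def2-SVP to B3LYP-D3(BJ)/def2-TZVP//B3LYP-D3(BJ)/def2-SVP the barrier, counted from the separated molecules, rises by 2.5 kcal/mol; both barriers are in electronic energy in the gas phase. Now the second single-point level: from B3LYP-D3(BJ)/def2-SVP to M06-2X/6-31G(d)//B3LYP-D3(BJ)/def2-SVP the barrier, counted from the separated molecules, rises by 2.7 kcal/mol; both barriers are in electronic energy in the gas phase.

For the barriers themselves, in the same order of levels, on the geometries optimised at B3LYP-D3(BJ)/def2-SVP, the saddle point's and those of the minima on both sides, the barrier in electronic energy above the separated molecules in the gas phase comes to 12.9 kcal/mol at B3LYP-D3(BJ)/def2-SVP, 15.4 kcal/mol at B3LYP-D3(BJ)/def2-TZVP and 15.6 kcal/mol at M06-2X/6-31G(d).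

One more question for my later self: how much energy separates the two sides of the drawn step at each level? The list opens with a -51.2 kcal/mol reaction energy between the separate, relaxed molecules of the two sides, in electronic energy at B3LYP-D3(BJ)/def2-SVP in the gas phase. Then comes a -46.6 kcal/mol reaction energy between the separate, relaxed molecules of the two sides, in electronic energy at B3LYP-D3(BJ)/def2-TZVP//B3LYP-D3(BJ)/def2-SVP in the gas phase. It closes with a -56.3 kcal/mol reaction energy between the separate, relaxed molecules of the two sides, in electronic energy at M06-2X/6-31G(d)//B3LYP-D3(BJ)/def2-SVP in the gas phase.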